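How far along its path does the saddle point of `C/[N+:6]([CH2-:9])=[CH:3]/[C:2](C)=O.C[Se][CH:1]=[CH2:4]>>C[Se][C@H:1]1[C@@H:3]([C:2](C)=O)[N:6](C)[CH2:9][CH2:4]1` lie, and how does that stand among steps of its own kind?

Two bonds have to be made here, C3-C1 and C9-C4, and no bond breaks in the drawing.

The step drawn here, read from left to right, is a 1,3-dipolar cycloaddition of an azomethine ylide to an alkene.

Take the ylide, `[CH2-:9]/[N+:6](C)=[CH:3]\[C:2](C)=O`, atom by atom. Its three reacting atoms run C9, N6, C3. C9 is a methylene end with a formal minus charge. N6, between the two carbons, has a formal plus charge and carries a methyl group. It is drawn with a single bond to C9 and a double bond to C3. C3 holds one hydrogen and is joined to C2, the carbonyl carbon of an acetyl group, so a carbonyl stands right next to this reacting atom.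

Now the alkene, `[CH2:4]=[CH:1][Se]C`. Its two carbons are C1 and C4. C1 holds one hydrogen and a methylselanyl group, attached through selenium. C4 is a terminal methylene.

Put the two partners side by side and the new connections can be read off. C3-C1 forms between the two carbons that bear substituents, the acetyl group on C3 and the methylselanyl group on C1. C9-C4 forms between the two methylene ends. C1-C4 drops to a single bond.

The product is `C[Se][C@@H:1]1[CH2:4][CH2:9][N:6](C)[C@@H:3]1[C:2](C)=O`. Its ring has five atoms: C1, C3, N6, C9 and C4. Read around that ring, C1 bears the methylselanyl group, C3 the acetyl group and N6 the methyl group, while C9 and C4 are methylene carbons. N6 is now a neutral amine nitrogen with three single bonds, to its methyl group, to C3 and to C9. Both formal charges of the ylide are gone. The acetyl group and the methylselanyl group pass into the product unchanged as drawn. C1 and C3 are stereocentres in the product, each with its configuration given in the structure.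

The transition state of this step has the exo shape, with the acetyl carbonyl group s-cis to the C3-N6 double bond.

A bond's progress is the share made of its change in Wiberg bond order from end to end of the path; the energies, electronic, in the gas phase, at B3LYP-D3(BJ)/def2-SVP, count from the complex of the two partners.

8.0 kcal/mol up to the saddle point, -37.3 kcal/mol from end to end of the path.

The saddle point in numbers: C3-C1 2.86 Å (bond order 0.17) and C9-C4 2.08 Å (bond order 0.44).

On the mean the two forming bonds have come 30% of their way at the saddle point; the 258 steps of its class computed alike show a median of 27%, eight of ten between 20% and 30%: this step lies at the upper edge of that span, within a point of its end.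

Up to a reaction energy of -43.0 kcal/mol, their median, these steps make up the more downhill half, with saddle points at a median of 26%; the other half at 27%: within a point of each other: in this class the two halves do not part; this step is of the less downhill half.

Three classes computed alike, in the order of their median reaction energies, each with that median and with the median of how far the bonds have come at its saddle points: this step's class, 258 steps: -43.0 kcal/mol, 27%; a transfer of two hydrogens from formic acid to an imine, drawn as one step, 37 steps: -17.3 kcal/mol, 50%; a Diels-Alder reaction of an azine with an alkene, 210 steps: -7.0 kcal/mol, 42%.

A next step of this step's class has 7 points to allow for around the class's median: eight of ten or more of its steps keep within that. On the same geometries the more reliable ωB97M-V/def2-TZVP gives this step a reaction energy of -45.4 kcal/mol. At ωB97M-V/def2-TZVP the median reaction energy for this step's class would be about -52 kcal/mol in place of -43.0 kcal/mol. At ωB97M-V/def2-TZVP the median reaction energy for the Diels-Alder reaction of an azine with an alkene would be about -13 kcal/mol in place of -7.0 kcal/mol.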